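On seeing `C[C:4](O)=[C:8](C)C.N[CH:9]=[O:7]>>C[C:4]1(O)[CH:9](N)[O:7][C:8]1(C)C`, the forecaster thought of a thermal cycloaddition that would close a four-membered ring in one concerted stroke. Partner A is `C[C:8](C)=[C:4](C)O`, which bears C4 and C8, and partner B is `N[CH:9]=[O:7]`, which bears O7 and C9. C4 carries a hydroxyl group and a methyl group, and C8 carries two methyl groups. C9 carries an amino group and a hydrogen, and it is double-bonded to O7. Two bonds form, C4-C9 and C8-O7. C4-C8 drops to a single bond and C9-O7 drops to a single bond, so the product holds a four-membered ring of C4, C9, O7 and C8. The hydroxyl group and the amino group end up on neighbouring ring atoms, C4 and C9, while the two methyl groups on C8 sit next to O7.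

The forecaster reasoned that a four-center union of two double bonds would be orbitally disfavored even if forced through in one stroke. It reasoned that only a well-matched polarization could soften such a closure, and it judged the polarization here to be poorly matched. The forecaster reasoned that the hydroxyl group on C4 would push electron density onto C8, which would make C8 the nucleophilic carbon. In the forecaster's view the amino group would push density onto O7 and leave C9 as the electrophilic site. The forecaster concluded that the new bonds would pair electron-poor C4 with electron-poor C9 and electron-rich C8 with electron-rich O7. It concluded that no charge-separated intermediate could be stabilized along this pairing. The transition state should then be central, with both new bonds formed to a like degree. The forecaster expected a barrier near the upper range for four-center additions. The forecaster expected C4-C9 to be somewhat longer than C8-O7 at the transition state, since carbon-carbon bonds would form from farther out.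

The structures now give way to the calculation, and the first matter is what connects the two ends. The optimised saddle point carries a single imaginary frequency of 838i cm-1, and the path runs in one stage. The next question is geometry: how close have the reacting atoms come? For the bond closing between the two carbons, the calculation sets a C4-C9 distance of 1.79 Å at the transition state against a C4-C9 distance of 1.55 Å at the product end of the path. The blind forecast of 2.15 Å for C4-C9 at the transition state was 0.36 Å too long. The bond closing between carbon and oxygen shows a C8-O7 distance of 2.19 Å, set against a C8-O7 distance of 1.45 Å at the product end of the path. The blind forecast of 2.05 Å for C8-O7 at the transition state was 0.14 Å too short, which counts as a hit.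

Bond order is the second measure of that same point, and bond orders are Wiberg bond orders in the IAO basis and charges are IAO charges, at B3LYP-D3(BJ)/def2-SVP. The two new bonds reach a C4-C9 bond order of 0.58 at the transition state and a C8-O7 bond order of 0.28. The two bonds drawn double in the partners show a C4-C8 bond order of 1.15 and a C9-O7 bond order of 1.24. How far has each new bond travelled? C4-C9 stands at 62% of its change in bond order, and C8-O7 stands at 31% of its change in bond order. The two forming bonds have made 47% of their change in bond order on average. The blind forecast that the transition state would be central holds: this is a central transition state. Taken bond by bond, at the transition state, C4-C9 is further along than C8-O7. The two new bonds are thus formed less evenly than the forecaster expected. The vibration that carries the system across the saddle point speaks to the same two bonds: of the stretching of the two forming bonds in the imaginary mode, C4-C9 makes up 66%.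

The partners can also be read one at a time. At the saddle point, partner A has given up 0.32 e of charge at the transition state, and partner B has taken up 0.32 e of charge at the transition state. What of the frontier orbitals? The calculation places the HOMO of partner A at -5.5 eV at B3LYP-D3(BJ)/def2-SVP and the LUMO of partner B at 0.7 eV at B3LYP-D3(BJ)/def2-SVP. The gap from the HOMO of partner A to the LUMO of partner B at B3LYP-D3(BJ)/def2-SVP, 6.2 eV, is smaller than the gap from the HOMO of partner B to the LUMO of partner A at B3LYP-D3(BJ)/def2-SVP, 8.1 eV.

Energies come next, and barriers are counted from the complex of the two partners; unless something else is named they are given in electronic energy, in the gas phase, at M06-2X/def2-TZVP//B3LYP-D3(BJ)/def2-SVP. The first of them is the price of reshaping each partner into its form at the saddle point. The electronic distortion energy of partner B at B3LYP-D3(BJ)/def2-SVP in the gas phase, 29.3 kcal/mol, is larger than that of partner A, 18.5 kcal/mol. The 18.5 kcal/mol of electronic energy to distort partner A, the 29.3 kcal/mol of electronic energy to distort partner B and the electronic interaction energy of 5.3 kcal/mol between them add up to the barrier of 53.1 kcal/mol in electronic energy above the separated molecules at B3LYP-D3(BJ)/def2-SVP in the gas phase. The ring closure as a whole comes with a reaction energy of 8.3 kcal/mol in electronic energy between the minima at the two ends of the path at M06-2X/def2-TZVP//B3LYP-D3(BJ)/def2-SVP in the gas phase. How high, then, is the saddle point above the complex? The calculation gives a barrier in electronic energy above the complex of the two partners at M06-2X/def2-TZVP//B3LYP-D3(BJ)/def2-SVP in the gas phase that comes to 62.9 kcal/mol. The blind forecast of 42.0 kcal/mol for the barrier in electronic energy above the complex of the two partners at M06-2X/def2-TZVP//B3LYP-D3(BJ)/def2-SVP in the gas phase was 20.9 kcal/mol too low.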